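Which bonds have to be made and broken in this step, and what does each molecule bring to it?

Read the labels in the drawn reaction, `CC(=O)Oc1cccc([C:6]#[N+:1][S-:3])c1.CO[CH:9]=[CH2:4]>>CO[C@@H:9]1[C:6](c2cccc(OC(C)=O)c2)=[N:1][S:3][CH2:4]1`: the two bonds to make are C6-C9 and S3-C4, and the drawing has no atom pair that ends up unbonded. As drawn, from left to right, this step is a 1,3-dipolar cycloaddition of a nitrile sulfide to an alkene.

The left side has two molecules. The first, `CC(=O)Oc1cccc([C:6]#[N+:1][S-:3])c1`, is a benzene ring with two substituents meta to each other: an acetate ester, attached through its single-bonded oxygen, and a three-atom chain that starts at C6. C6 is joined to N1 by a triple bond, and N1 is joined to the terminal S3 by a single bond. N1 carries a formal positive charge and S3 a formal negative charge. The second molecule, `[CH2:4]=[CH:9]OC`, has a double bond between C9 and C4. C9 bears a methoxy group and one hydrogen, while C4 is a methylene end.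

The right side has one molecule, `CO[C@H:9]1[CH2:4][S:3][N:1]=[C:6]1c1cccc(OC(C)=O)c1`. It holds a five-membered ring with a nitrogen and a sulfur next to each other. The ring runs through C9, C6, N1, S3 and C4. C9-C4 drops to a single bond, and C6-N1, drawn triple on the left, is drawn double on the right. The product is drawn with no formal charges. C6 bears the benzene ring with its ester, and C9, drawn as a stereocentre, bears the methoxy group and one hydrogen.

Electronic energies in the gas phase are used throughout; by reaction energy is meant the difference between the separate, relaxed molecules of the two sides; one set of geometries, optimised at B3LYP-D3(BJ)/def2-SVP, serves both levels. For this step the calculation gives a reaction energy of -30.9 kcal/mol at B3LYP/def2-SVP and of -40.6 kcal/mol at B3LYP-D3(BJ)/def2-SVP: the reaction energy shifts by -9.7 kcal/mol. Among the 792 steps counted for this class, the shift has its median at -10.1 kcal/mol; -11.9 kcal/mol to -8.1 kcal/mol holds eight of ten; among those counted, this step lies inside that span. As to a further step of the class, its reaction energy at B3LYP/def2-SVP less 10.1 kcal/mol stands for the one at B3LYP-D3(BJ)/def2-SVP; 2.0 kcal/mol is the margin, as far as that span reaches from the median; the margin is on the shift between the two levels alone, not on how accurate either level is. Applied to this step, the rule turns -30.9 kcal/mol into -41.0 kcal/mol (less 10.1 kcal/mol); at B3LYP-D3(BJ)/def2-SVP the calculation gives -40.6 kcal/mol, 0.4 kcal/mol away, inside the margin. With the geometries unchanged, a better level, ωB97M-V/def2-TZVP, gives this step a reaction energy of -48.6 kcal/mol.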